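`Br[C:6]([CH:2]=[CH2:1])=[CH2:4].CCC(=O)[C:5](C)=[CH2:3]`

We start at the whiteboard with the ring of six reacting atoms, C1, C2, C6, C4, C5 and C3, read off the reaction as drawn: `Br[C:6]([CH:2]=[CH2:1])=[CH2:4].CCC(=O)[C:5](C)=[CH2:3]>>CCC(=O)[C@:5]1(C)[CH2:4][C:6](Br)=[CH:2][CH2:1][CH2:3]1`.

As drawn, from left to right, this step is a Diels-Alder reaction.

Around that ring, C1-C3 forms and C4-C5 forms. C2-C6 rises to a double bond, C1-C2 drops to a single bond, C6-C4 drops to a single bond and C3-C5 drops to a single bond. C6 carries the bromine, and C5 carries the propanoyl group and a methyl group. The transition state we are looking at is exo, with the propanoyl carbonyl group s-cis to the reacting C3-C5 double bond.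

How high is this saddle point? Which kind of energy do we quote, and from which starting point do we count? One saddle point carries several numbers, all of them correct, and we take them one at a time.

We fix our convention: unless something else is named, an energy here is an electronic energy at ωB97M-V/def2-TZVP on geometries from B3LYP-D3(BJ)/def2-SVP in the gas phase and a barrier is counted from the separated molecules. On that footing the calculation gives a barrier of 18.3 kcal/mol at ωB97M-V/def2-TZVP//B3LYP-D3(BJ)/def2-SVP in the gas phase, in electronic energy, above the separated molecules.

Now we go through the kinds of energy, one after another. With zero-point energy included, we write down a barrier of 19.9 kcal/mol at ωB97M-V/def2-TZVP//B3LYP-D3(BJ)/def2-SVP in the gas phase, in electronic energy with zero-point energy, above the separated molecules. Enthalpy is the next kind on the board, and for it we have a barrier of 19.2 kcal/mol at ωB97M-V/def2-TZVP//B3LYP-D3(BJ)/def2-SVP in the gas phase, in enthalpy, above the separated molecules. Free energy comes next, and the computed value is a barrier of 33.3 kcal/mol at ωB97M-V/def2-TZVP//B3LYP-D3(BJ)/def2-SVP in the gas phase, in free energy (harmonic, 1 atm), above the separated molecules.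

The vibrations can also be treated another way. The treatment after Grimme places each vibration's entropy between that of a harmonic oscillator and that of a free rotor, the softer the vibration the closer to the rotor, while zero-point energy and enthalpy stay harmonic. That treatment brings us to a barrier of 34.0 kcal/mol at ωB97M-V/def2-TZVP//B3LYP-D3(BJ)/def2-SVP in the gas phase, in free energy (low modes after Grimme, 1 atm), above the separated molecules.

What happens when we switch the standard state? With harmonic modes we now have a barrier of 31.4 kcal/mol at ωB97M-V/def2-TZVP//B3LYP-D3(BJ)/def2-SVP in the gas phase, in free energy (harmonic, 1 M), above the separated molecules. With the Grimme treatment the entry is a barrier of 32.1 kcal/mol at ωB97M-V/def2-TZVP//B3LYP-D3(BJ)/def2-SVP in the gas phase, in free energy (low modes after Grimme, 1 M), above the separated molecules.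

Now the starting point of the count. The two molecules also form a complex at the reactant end of the path, and that minimum is a starting point of its own. Read from there, the saddle point has a barrier of 21.0 kcal/mol at ωB97M-V/def2-TZVP//B3LYP-D3(BJ)/def2-SVP in the gas phase, in electronic energy, above the complex of the two partners. For the free energy, the same starting point gives a barrier of 24.7 kcal/mol at ωB97M-V/def2-TZVP//B3LYP-D3(BJ)/def2-SVP in the gas phase, in free energy (harmonic, 1 atm), above the complex of the two partners.

How far apart do the two starting points lie? Counted from the complex of the two partners the barrier in electronic energy at B3LYP-D3(BJ)/def2-SVP in the gas phase is 4.6 kcal/mol higher than counted from the separated molecules. The depth of the complex is no sharp number here: in a double-zeta basis close partners borrow each other's basis functions, and that lowers both the complex and the transition state by a few kcal/mol against the separated molecules.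

Where does the step lead? The path ends with a -37.3 kcal/mol reaction energy at ωB97M-V/def2-TZVP//B3LYP-D3(BJ)/def2-SVP in the gas phase, in electronic energy, between the minima at the two ends of the path. We also note a -33.9 kcal/mol reaction energy at B3LYP-D3(BJ)/def2-SVP in the gas phase, in electronic energy, between the minima at the two ends of the path.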